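`CCC[CH2:5][OH:1].C/[N:7]=[CH:2]/CC(F)F`

C5 of the alcohol carries a propyl chain, the hydroxyl oxygen O1 and the hydrogen H5, and O1 carries H1. In the imine, N7 bears a methyl group, and C2 bears a methylene group that leads on to a difluoromethyl group. The step is written `CCC[CH2:5][OH:1].C/[N:7]=[CH:2]/CC(F)F>>CCC[CH:5]=[O:1].C[NH:7][CH2:2]CC(F)F`. As drawn, from left to right, this step is an uncatalysed transfer of two hydrogens from an alcohol to an imine. The bonds H5-C2 and H1-N7 form, and H5-C5 and O1-H1 break. C5-O1 rises to a double bond, and C2-N7 drops to a single bond.

The forecaster reasoned that moving the double bond onto oxygen should pay, since a carbonyl was expected to be a stronger pi system than an imine. It reasoned that reducing an imine to an amine should release somewhat more energy than reducing an aldehyde to an alcohol. The difluoromethyl group was thought to make C2 a better hydride acceptor and to favour the amine slightly over the imine. The forecaster concluded that the step should run downhill.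

The barrier was expected to be the harder part. The forecaster assumed that uncatalysed cyclic hydrogen transfers between closed-shell partners would share one energy range and that this alcohol and imine would offer no reason to go much below it. It judged that no acid, base or metal would be there to help and that the difluoromethyl group should help only a little. The forecaster argued that a hydride would have to leave a saturated carbon through a geometry that would distort the bond angles, with both hydrogens partly transferred.

Unless something else is named, barriers are counted from the separated molecules and given in electronic energy, in the gas phase, at ωB97M-V/def2-TZVP//B3LYP-D3(BJ)/def2-SVP. The calculation gives a barrier of 28.4 kcal/mol above the separated molecules, in electronic energy at ωB97M-V/def2-TZVP//B3LYP-D3(BJ)/def2-SVP in the gas phase. The blind forecast of 40.0 kcal/mol for the barrier in electronic energy above the separated molecules at ωB97M-V/def2-TZVP//B3LYP-D3(BJ)/def2-SVP in the gas phase was 11.6 kcal/mol too high.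

The same saddle point can be seen through several levels of theory. On the geometries optimised at B3LYP-D3(BJ)/def2-SVP, the saddle point's and those of the minima on both sides, the barrier in electronic energy above the separated molecules in the gas phase comes to 18.4 kcal/mol at B3LYP-D3(BJ)/def2-SVP, 27.1 kcal/mol at B3LYP/6-31G(d), 16.8 kcal/mol at PBE0-D3(BJ)/def2-SVP, 21.0 kcal/mol at PBE0-D3(BJ)/def2-TZVP and 28.4 kcal/mol at ωB97M-V/def2-TZVP. Three of these levels can be set against the level that produced the geometries. First, with B3LYP-D3(BJ)/def2-SVP as the reference, B3LYP/6-31G(d)//B3LYP-D3(BJ)/def2-SVP gives a barrier, counted from the separated molecules, that is 8.7 kcal/mol higher, in electronic energy in the gas phase. Next, with B3LYP-D3(BJ)/def2-SVP as the reference, PBE0-D3(BJ)/def2-SVP//B3LYP-D3(BJ)/def2-SVP gives a barrier, counted from the separated molecules, that is 1.6 kcal/mol lower, in electronic energy in the gas phase. Then, with B3LYP-D3(BJ)/def2-SVP as the reference, PBE0-D3(BJ)/def2-TZVP//B3LYP-D3(BJ)/def2-SVP gives a barrier, counted from the separated molecules, that is 2.6 kcal/mol higher, in electronic energy in the gas phase.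

Continuum media come in last. Going from the gas phase to a conductor-like polarizable continuum model of acetonitrile at B3LYP-D3(BJ)/def2-SVP, in electronic energy, raises the barrier, counted from the separated molecules, by 1.3 kcal/mol. Going from the gas phase to a conductor-like polarizable continuum model of toluene at B3LYP-D3(BJ)/def2-SVP, in electronic energy, moves the barrier, counted from the separated molecules, by 0.8 kcal/mol: the two values count as about the same. Going from the gas phase to the SMD (solvation model based on density) continuum model of toluene at B3LYP-D3(BJ)/def2-SVP, in electronic energy, moves the barrier, counted from the separated molecules, by 0.5 kcal/mol: the two values count as about the same.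

There remains the place where the step leads. The step has a reaction energy that comes to -6.5 kcal/mol between the separate, relaxed molecules of the two sides, in electronic energy at ωB97M-V/def2-TZVP//B3LYP-D3(BJ)/def2-SVP in the gas phase. The blind forecast of -6.0 kcal/mol for the reaction energy in electronic energy between the separate, relaxed molecules of the two sides at ωB97M-V/def2-TZVP//B3LYP-D3(BJ)/def2-SVP in the gas phase was 0.5 kcal/mol too high, which counts as a hit. The path has a reaction energy that comes to -2.9 kcal/mol between the minima at the two ends of the path, in electronic energy at ωB97M-V/def2-TZVP//B3LYP-D3(BJ)/def2-SVP in the gas phase. The path also shows a reaction energy that comes to -2.3 kcal/mol between the minima at the two ends of the path, in electronic energy at B3LYP-D3(BJ)/def2-SVP in the gas phase.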